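Let us start with what the board shows. The methoxycarbonyloxy member reacts as `O=[C:9]=[C:7](F)F.COC(=O)OC[C:2]#[CH:4]>>COC(=O)OC[C:2]1=[CH:4][C:9](=O)[C:7]1(F)F`, and the acetoxymethyl member as `O=[C:9]=[C:7](F)F.CC(=O)OCC[C:2]#[CH:4]>>CC(=O)OCC[C:2]1=[CH:4][C:9](=O)[C:7]1(F)F`. The ketene `O=[C:9]=[C:7](F)F` is the same in both: C7 carries two fluorine atoms and is double-bonded to C9, which carries the oxygen. On the alkyne, C4 carries a hydrogen and C2 carries a methylene carbon. That methylene bears the methoxycarbonyloxy group in one member and the acetoxymethyl group in the other. The varied group therefore stands on no reacting atom, and one methylene separates it from C2. As drawn, C7-C2 forms and C9-C4 forms, while C7-C9 drops to a single bond and C2-C4 drops from a triple to a double bond. The product in each case holds a four-membered ring.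

Two questions are open. What does a change at this position do to the barrier? And how do the two new bonds stand against each other once we reach the transition state?

Take the barrier. Unless something else is named, an energy here is an electronic energy at ωB97M-V/def2-TZVP on geometries from B3LYP-D3(BJ)/def2-SVP in the gas phase and a barrier is counted from the separated molecules. In the calculation, from the methoxycarbonyloxy member to the acetoxymethyl member the barrier in electronic energy above the separated molecules at ωB97M-V/def2-TZVP//B3LYP-D3(BJ)/def2-SVP in the gas phase goes down by 2.9 kcal/mol, from 8.4 kcal/mol to 5.5 kcal/mol.

Now we look at each transition state in turn. Bond orders are Wiberg bond orders in the IAO basis and charges are IAO charges, at B3LYP-D3(BJ)/def2-SVP. The change stands beside C2. The bond to ask about is C7-C2, set against C9-C4. In the first member, C9-C4 is further along than C7-C2 at the transition state of the methoxycarbonyloxy member. For the second, the computed structure has it this way: at the transition state of the acetoxymethyl member, C7-C2 is less advanced than C9-C4.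

Where do the two saddle points stand on the path? The transition state is early in both members, and the two members are about the same in the mean share of their change in bond order that the two forming bonds have made, the charge on C9 and the synchronicity, all at the transition state.

We turn to the charges on the alkyne carbons, beginning beside the change. The calculation has C2 with a charge of 0.06 e at the transition state of the methoxycarbonyloxy member, and beside it C2 with a charge of 0.08 e at the transition state of the acetoxymethyl member. At the terminal carbon, the charge on C4 at the transition state of the acetoxymethyl member, -0.18 e, is more negative than that at the transition state of the methoxycarbonyloxy member, -0.15 e. The ketene carbon that bonds to C2 shows C7 with a charge of 0.41 e at the transition state of the methoxycarbonyloxy member, and then C7 with a charge of 0.39 e at the transition state of the acetoxymethyl member.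

Where does the step end? In the calculation, the reaction energy in electronic energy between the separate, relaxed molecules of the two sides at ωB97M-V/def2-TZVP//B3LYP-D3(BJ)/def2-SVP in the gas phase for the methoxycarbonyloxy member, -74.8 kcal/mol, and that for the acetoxymethyl member, -74.0 kcal/mol, are about the same.

One more pair of barriers belongs on the board: the barrier in electronic energy above the separated molecules at B3LYP-D3(BJ)/def2-SVP in the gas phase for the methoxycarbonyloxy member, 2.6 kcal/mol, is higher than that for the acetoxymethyl member, -0.6 kcal/mol.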